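Bonds to make in `COC(=O)[N-:8]/[N+:9](C)=[N:2]/C.C[CH:5]=[CH2:7]>>COC(=O)[N:8]1[N:9](C)[N:2](C)[C@H:5](C)[CH2:7]1`: N2-C5 and N8-C7. Reminder for later: by bond order is meant the Wiberg bond order in the IAO basis. Bonds to break outright: none as drawn, while N2-N9 drops to a single bond and C5-C7 drops to a single bond too.

Read the partners off the drawing. The azimine `C/[N:2]=[N+:9](\C)[N-:8]C(=O)OC` is a chain of three nitrogens, N8, N9 and N2. N8 carries the ester group and the formal negative charge. N9, the middle atom, carries a methyl group and the formal positive charge. N2 carries the second methyl group and is drawn double to N9. The alkene `[CH2:7]=[CH:5]C` has its methyl group on C5, and C7 is the methylene end. Pairing as drawn: N2 goes to C5, the carbon with the methyl group, and N8 goes to C7. As drawn, from left to right, this step is a 1,3-dipolar cycloaddition of an azimine to an alkene.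

The drawn product `COC(=O)[N:8]1[CH2:7][C@@H:5](C)[N:2](C)[N:9]1C` is a five-membered ring of three neighbouring nitrogens and two carbons, and both formal charges are gone. Round the ring the atoms run N8, N9, N2, C5, C7, and C7 closes back onto N8. Each nitrogen keeps its substituent: the ester group on N8, a methyl group on N9 and another on N2. C5 keeps its methyl group and is a stereocentre as drawn. The calculation follows the endo transition state.

Now the path. The level is B3LYP-D3(BJ)/def2-SVP in the gas phase and the energies are given in electronic energy, unless something else is named; a barrier is counted from the complex of the two partners. What do N2-C5 and N8-C7 look like on the climb? 49% into the stretch of the path in which the bonds change, the electronic energy at B3LYP-D3(BJ)/def2-SVP in the gas phase stands at 14.4 kcal/mol above the complex of the two partners; N2-C5 is 2.26 Å long (bond order 0.30), N8-C7 is 2.12 Å long (0.32). Where on the path does the transition state lie? The transition state comes at 54% of the stretch of the path in which the bonds change. How high is it? The calculation gives a 14.7 kcal/mol barrier in electronic energy above the complex of the two partners at B3LYP-D3(BJ)/def2-SVP in the gas phase, with a 20.4 kcal/mol barrier in electronic energy above the complex of the two partners at ωB97M-V/def2-TZVP//B3LYP-D3(BJ)/def2-SVP in the gas phase beside it. How far have the two forming bonds got at that saddle point? The two forming bonds have made 39% of their change in bond order at the transition state, on average: by that measure (under 40% early, over 60% late) it is early; where it lies on the way, in per cent of the stretch, is another measure. The path runs in one stage.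

And N2-C5 and N8-C7 beyond the saddle point? 77% into the stretch of the path in which the bonds change, the electronic energy at B3LYP-D3(BJ)/def2-SVP in the gas phase stands at 4.7 kcal/mol above the complex of the two partners; N2-C5 is 1.92 Å long (bond order 0.69), N8-C7 is 1.77 Å long (0.74). At 77% of that stretch the path is not yet at its end: the energy there lies 35.0 kcal/mol above the minimum at the product end of the path. The step has a reaction energy in electronic energy between the minima at the two ends of the path at B3LYP-D3(BJ)/def2-SVP in the gas phase that comes to -30.3 kcal/mol.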